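`Clc1cccc([S@:2](=[O:5])[S:7][CH2:9]c2ccccc2)c1`

Keep your eye on the bonds H9-O5, H9-C9 and S7-S2 as you read this reaction: `Clc1cccc([S@:2](=[O:5])[S:7][CH2:9]c2ccccc2)c1>>Clc1cccc([S:2][OH:5])c1.c1ccc([CH:9]=[S:7])cc1`. The step drawn here, read from left to right, is a syn elimination of a thiosulfinate over five centres, giving a thiocarbonyl compound and a sulfenic acid. What is the reactant? It is `[O:5]=[S@:2]([S:7][CH2:9]c1ccccc1)c1cccc(Cl)c1`, a molecule with two sulfur atoms, S2 and S7, joined to each other. S2 carries three groups: O5, drawn with a double bond; S7; and a benzene ring with a chlorine atom meta to S2. As drawn, S2 is a stereocentre. S7 has two neighbours, S2 and C9. And what sits on C9? It bears S7, a phenyl ring and two hydrogens, of which H9 is the one that moves. Which atoms do the changes touch? Count them and you reach five: H9, O5, S2, S7 and C9. Where does H9 go? H9-C9 breaks and H9-O5 forms, which moves this hydrogen from C9 to O5. What happens between the two sulfur atoms? S7-S2 breaks, and the one molecule becomes two. C9-S7 rises to a double bond. You now have two new molecules. In `[OH:5][S:2]c1cccc(Cl)c1`, O5 bears the former H9 and is drawn with a single bond to S2. In `[S:7]=[CH:9]c1ccccc1`, C9 keeps one hydrogen and carries S7 on a new double bond. Both barriers are electronic energies in the gas phase, counted from the reactant at its lowest located minimum, on geometries from B3LYP-D3(BJ)/def2-SVP. +1.3 kcal/mol: by so much this step's barrier moves from B3LYP/def2-SVP, 13.3 kcal/mol, to B3LYP-D3(BJ)/def2-SVP, 14.6 kcal/mol. In its class the 96 steps computed alike have a median move of +0.7 kcal/mol; the middle eight tenths reach from +0.1 kcal/mol to +1.9 kcal/mol: this step lies inside that span. Here the allowance outweighs the class's median move, +0.7 kcal/mol; for a next step computed alike expect the barrier at B3LYP-D3(BJ)/def2-SVP within 1.2 kcal/mol of its barrier at B3LYP/def2-SVP plus the class's median: among the steps counted the allowance covered eight of ten or more. By themselves this step's two barriers differ by 1.3 kcal/mol; after the median is added the sum, 14.0 kcal/mol, stands 0.6 kcal/mol away, within the allowance. This step is not among the 96 steps counted. A basis as small as def2-SVP describes oxidised sulfur poorly. B3LYP-D3(BJ)/def2-SVP puts this step's barrier too low: on the same geometries ωB97M-V/def2-TZVP gives 26.6 kcal/mol.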